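Problem. The two reactants `C=NO` and `NNC=O` exchange partners in a single step, `C=[N:9][OH:4].N[NH:8][CH:2]=O>>O=[CH:2][OH:4].C=[N:9][NH:8]N`, to give `O=[CH:2][OH:4]` and `C=[N:9][NH:8]N`. How high is the barrier, and how do N8-N9 and N8-C2 compare in how far each has changed at the transition state? The convention is this: unless something else is named, an energy here is an electronic energy at B3LYP-D3/TZVP in the gas phase, and a barrier is counted from the separate reactants, each as the data set optimised it on its own. The saddle point and the energies, at B3LYP-D3/TZVP, come from the RGD1 data set, which assigned the saddle point to this reaction with a trained classifier and reports no path followed from it at a DFT level; ours, on the data set's geometries, are the bond orders and charges, at B3LYP-D3(BJ)/def2-SVP.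

Solution. The drawn structures fix the bookkeeping. In the reactants O4 carries a hydrogen and is bonded to N9, the nitrogen of a carbon-nitrogen double bond. N8 sits between an amino group and the formyl carbon C2. In the products O4 is bonded to C2, and N8 is bonded to N9. Two bonds therefore form, N8-N9 and C2-O4. Two bonds break, N8-C2 and O4-N9. The atoms C2, O4, N9 and N8 make up a ring of four atoms at the saddle point, and no hydrogen changes its place.

What would a solver say from the structures alone? The forecaster reasoned that an exchange of two single bonds around four centres should be costly, since the orbitals that must overlap would be poorly aligned and the carbonyl carbon would have to become almost tetrahedral. It reasoned that the nucleophilic character of N8 and O4 and a weak nitrogen-oxygen bond should ease the step. The forecaster argued that the bond from N8 to the formyl carbon would resist breaking, since the lone pair on nitrogen was thought to be shared with the carbonyl group. The forecaster concluded that the barrier should be high, of the size it judged typical for such exchanges. For the geometry, the forecaster pictured N8-C2 as strongly stretched though not broken. It thought that N8-N9 would be the shorter of the two, since it expected the attack of N8 on N9 to come early.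

The height comes next. The calculation gives a barrier in electronic energy at B3LYP-D3/TZVP in the gas phase (above the separate reactants, each as the data set optimised it on its own) that comes to 71.3 kcal/mol. On the barrier: the blind forecast of 45.0 kcal/mol for the barrier in electronic energy at B3LYP-D3/TZVP in the gas phase (above the separate reactants, each as the data set optimised it on its own) was 26.3 kcal/mol too low. For the balance between the two sides the calculation gives a reaction energy of -6.0 kcal/mol in electronic energy at B3LYP-D3/TZVP in the gas phase (between the molecules of the two sides, each as the data set optimised it on its own). The back reaction has a reverse barrier in electronic energy at B3LYP-D3/TZVP in the gas phase (above the separate products, each as the data set optimised it on its own) that comes to 77.3 kcal/mol.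

The geometry of the four-atom ring is the next question. The calculated saddle point shows N8-N9 at 2.14 Å and C2-O4 at 1.78 Å and N8-C2 at 1.51 Å and O4-N9 at 1.97 Å at the transition state. On the nitrogen-nitrogen distance: the forecast of 1.85 Å for N8-N9 was 0.29 Å too short. On the bond from nitrogen to the formyl carbon: the forecast of 1.95 Å for N8-C2 was 0.44 Å too long.

Lengths of different kinds of bond are awkward to set side by side, and bond orders serve for that purpose; charges are IAO charges and bond orders are Wiberg bond orders in the IAO basis, at B3LYP-D3(BJ)/def2-SVP on the data set's geometries. Among the forming bonds, the bond order of N8-N9 at the transition state, 0.34, is smaller than that of C2-O4, 0.48. Among the breaking bonds, the bond order of O4-N9 at the transition state, 0.46, is smaller than that of N8-C2, 0.86. Each bond order can be placed between its values in reactant and product. On the two bonds at N8: N8-N9 has made 30% of its change in bond order at the transition state, and N8-C2 has made 29% of its change in bond order. On the two bonds at O4: C2-O4 has made 43% of its change in bond order, and O4-N9 has made 56% of its change in bond order. Around N9 the calculation finds that at the transition state, N8-N9 is less advanced than O4-N9. For the ring as a whole, on average the four forming and breaking bonds stand at 40% of their change in bond order at the transition state, and this is an early transition state. The charges at the saddle point show C2 with a charge of 0.34 e at the transition state and O4 with a charge of -0.52 e.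

The answer: a barrier of 71.3 kcal/mol in electronic energy at B3LYP-D3/TZVP in the gas phase (above the separate reactants, each as the data set optimised it on its own); N8-N9 and N8-C2 equally far along at the transition state.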